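Let us put the step on the board and read it slowly: `COC(=O)C[C:7]#[N+:1][S-:4].NC(=O)[CH:5]=[CH2:2]>>COC(=O)C[C:7]1=[N:1][S:4][C@H:5](C(N)=O)[CH2:2]1`. Two bonds have to be made, C7-C2 and S4-C5, and neither partner is drawn with a bond that goes away outright. C7-N1 is drawn as a triple bond on the left and as a double bond on the right. C2-C5 drops to a single bond. The step drawn here, read from left to right, is a 1,3-dipolar cycloaddition of a nitrile sulfide to an alkene.

Let us take the molecules in turn. On the left stands `COC(=O)C[C:7]#[N+:1][S-:4]`. Reading along it we pass the ester group, a methylene carbon, then C7, N1 and S4 in a row, with a formal plus charge on N1 and a formal minus charge on S4. Its partner is `[CH2:2]=[CH:5]C(N)=O`, and here C5 carries the amide group while C2 is the bare methylene end. C7 and S4 are the two ends of the row, and they are the atoms that take up the new bonds. C5 goes to S4 and C2 goes to C7, which places the amide-bearing carbon next to sulfur.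

On the right stands `COC(=O)C[C:7]1=[N:1][S:4][C@H:5](C(N)=O)[CH2:2]1`, and this molecule is a five-membered ring. Walking round it we meet C7, N1, S4, C5 and C2, with the ester arm hanging from C7 through its methylene carbon. The formal charges on N1 and S4 have gone from the drawing.

That leaves three questions on the board. Where along the path does the transition state lie? How high does it stand? And do C7-C2 and S4-C5 change together or one after the other?

To answer them we need our conventions. Throughout, energies are given in electronic energy at B3LYP-D3(BJ)/def2-SVP in the gas phase, unless something else is named, and a barrier is counted from the complex of the two partners. As for the bonds, by bond order is meant the Wiberg bond order in the IAO basis.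

We begin with the place of the saddle point. The transition state comes at 29% of the stretch of the path in which the bonds change. Judged by how far the bond changes have come, the transition state is early.

Now we stand at that point and look at the two atom pairs that are to be joined, C7 with C2 and S4 with C5. 29% into the stretch of the path in which the bonds change, the electronic energy at B3LYP-D3(BJ)/def2-SVP in the gas phase stands at 15.2 kcal/mol above the complex of the two partners; C7-C2 is 2.19 Å long (bond order 0.30), S4-C5 is 2.84 Å long (0.21).

How high is the saddle point, then? The climb comes out as a barrier of 15.2 kcal/mol in electronic energy above the complex of the two partners at B3LYP-D3(BJ)/def2-SVP in the gas phase. Beside it stands a barrier of 18.5 kcal/mol in electronic energy above the complex of the two partners at ωB97M-V/def2-TZVP//B3LYP-D3(BJ)/def2-SVP in the gas phase.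

Back to the two new bonds and how their changes run along the path. C7-C2 reaches half of its change at 40% of the stretch of the path in which the bonds change, and S4-C5 reaches half of its change at 51% of that stretch. Along the path the bonds change in one stage.

What remains is to walk on along the stretch and look at the ring that is taking shape. The two distances are still the ones to watch, with the bond orders beside them. 98% into the stretch of the path in which the bonds change, the electronic energy at B3LYP-D3(BJ)/def2-SVP in the gas phase stands at 25.6 kcal/mol below the complex of the two partners; C7-C2 is 1.52 Å long (bond order 0.98), S4-C5 is 2.06 Å long (0.86). At 98% of that stretch the path is not yet at its end: the energy there lies 6.1 kcal/mol above the minimum at the product end of the path. The calculation gives a reaction energy in electronic energy between the minima at the two ends of the path at B3LYP-D3(BJ)/def2-SVP in the gas phase that comes to -31.7 kcal/mol. B3LYP-D3(BJ)/def2-SVP puts this step's reaction energy too high: on the same geometries ωB97M-V/def2-TZVP gives -40.8 kcal/mol.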